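Two bonds have to be made in `CO[C:2]1=[CH:8]C[CH:4]=[CH:5]1.CC(=O)OC[CH:6]=[O:3]>>CO[C:2]1=[CH:5][C@@H:4]2C[C@H:8]1[C@H:6](COC(C)=O)[O:3]2`: C8-C6 and C4-O3. I read the left side. The first molecule is a ring of five carbons with a methoxy group on C2, and its two double bonds are C8-C2 and C5-C4. C8 and C4 are the ends of that diene, and a methylene carbon links them. The second molecule carries the aldehyde group C6-O3, with the acetoxymethyl group on C6. Neither side loses a bond outright.

Four drawn bonds change order in the same step. C8-C2 drops to a single bond. C5-C4 drops to a single bond. C6-O3 drops to a single bond. Meanwhile C2-C5 rises to a double bond, and that is the one double bond left in the five-membered ring of the product.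

The step drawn here, read from left to right, is a hetero-Diels-Alder reaction of a diene with a heterodienophile.

I commit to that reading and turn to the path. The saddle point and the minima on both sides were optimised at B3LYP-D3(BJ)/def2-SVP, in the gas phase. At the saddle point the reacting atoms form a ring of six atoms, and the shape is endo. Two questions are open. How high is the barrier? And how far does that number differ from level to level?

The setting, unless another is named: electronic energy, B3LYP-D3(BJ)/def2-SVP, the gas phase, with a barrier measured from the separated molecules. On that footing the step has a barrier of 10.7 kcal/mol at B3LYP-D3(BJ)/def2-SVP in the gas phase, in electronic energy, above the separated molecules.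

Now I take the three single points one at a time, each on those same optimised structures. The first one gives a barrier of 17.9 kcal/mol at B3LYP/6-31G(d)//B3LYP-D3(BJ)/def2-SVP in the gas phase, in electronic energy, above the separated molecules. The second one gives a barrier of 15.2 kcal/mol at ωB97X-D/6-311+G(d,p)//B3LYP-D3(BJ)/def2-SVP in the gas phase, in electronic energy, above the separated molecules. The third one gives a barrier of 15.8 kcal/mol at ωB97M-V/def2-TZVP//B3LYP-D3(BJ)/def2-SVP in the gas phase, in electronic energy, above the separated molecules.

What about the other end of the path, the product against the starting molecules? I begin again with the geometry's own level, which has a reaction energy of -14.3 kcal/mol at B3LYP-D3(BJ)/def2-SVP in the gas phase, in electronic energy, between the separate, relaxed molecules of the two sides. The first single point carries a reaction energy of -6.2 kcal/mol at B3LYP/6-31G(d)//B3LYP-D3(BJ)/def2-SVP in the gas phase, in electronic energy, between the separate, relaxed molecules of the two sides. The second carries a reaction energy of -13.0 kcal/mol at ωB97X-D/6-311+G(d,p)//B3LYP-D3(BJ)/def2-SVP in the gas phase, in electronic energy, between the separate, relaxed molecules of the two sides. The third carries a reaction energy of -14.8 kcal/mol at ωB97M-V/def2-TZVP//B3LYP-D3(BJ)/def2-SVP in the gas phase, in electronic energy, between the separate, relaxed molecules of the two sides.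

Back to the barrier, for the second question. I set each single point against the geometry's own level and keep my order. Going from B3LYP-D3(BJ)/def2-SVP to B3LYP/6-31G(d)//B3LYP-D3(BJ)/def2-SVP, in electronic energy in the gas phase, raises the barrier, counted from the separated molecules, by 7.2 kcal/mol. Next in my order, going from B3LYP-D3(BJ)/def2-SVP to ωB97X-D/6-311+G(d,p)//B3LYP-D3(BJ)/def2-SVP, in electronic energy in the gas phase, raises the barrier, counted from the separated molecules, by 4.5 kcal/mol. And for the remaining one, going from B3LYP-D3(BJ)/def2-SVP to ωB97M-V/def2-TZVP//B3LYP-D3(BJ)/def2-SVP, in electronic energy in the gas phase, raises the barrier, counted from the separated molecules, by 5.1 kcal/mol.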